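In `O=C1CC/[N+:1](=[CH:9]/C2CC2)[N-:5]1.C[N:2]=[CH2:8]>>C[N:2]1[C@@H:9](C2CC2)[N:1]2CCC(=O)[N:5]2[CH2:8]1`, C9 carries a cyclopropyl group and one hydrogen and is drawn double-bonded to N1, the formally positive nitrogen, while N5, the formally negative nitrogen, stands next to the ring carbonyl group. On the other side, N2 bears a methyl group and C8 is a methylene end. Partner A is `O=C1CC/[N+:1](=[CH:9]/C2CC2)[N-:5]1`, which bears N1, N5 and C9, and partner B is `[CH2:8]=[N:2]C`, which bears N2 and C8. Partner A is built on a five-membered ring with one carbonyl group and two methylene groups.

The step drawn here, read from left to right, is a 1,3-dipolar cycloaddition of an azomethine imine to an imine.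

Two bonds have to form, C9-N2 and N5-C8, and they close a new ring through N1. C9-N1 drops to a single bond, and N2-C8 drops to a single bond as well. The drawn structures leave several matters open. How far has each new bond come at the saddle point, and what remains of the two double bonds there? Does the path stop at any intermediate on the way?

The optimised saddle point has lengths of 2.02 Å for C9-N2 and 2.07 Å for N5-C8 at the transition state. The charges are IAO charges and the bond orders are of Wiberg's kind, in the IAO basis, at B3LYP-D3(BJ)/def2-SVP. In these terms, the bond order of C9-N2 at the transition state, 0.45, and that of N5-C8, 0.41, are about the same, and the two forming bonds have made 43% of their change in bond order on average at the transition state. The two drawn double bonds show a C9-N1 bond order of 1.30 and an N2-C8 bond order of 1.48. Where does this structure lie between the two ends? The saddle point is central, and the path has a single stage. The calculation also assigns this saddle point a synchronicity of 0.96 at the transition state.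

How high is the passage? Unless the sentence names something else, read every energy as free energy (low modes after Grimme, 1 atm) at ωB97M-V/def2-TZVP on geometries from B3LYP-D3(BJ)/def2-SVP in the gas phase and every barrier as measured from the complex of the two partners. This step's numbers are for its exo transition state. The calculation gives a barrier of 25.3 kcal/mol at ωB97M-V/def2-TZVP//B3LYP-D3(BJ)/def2-SVP in the gas phase, in free energy (low modes after Grimme, 1 atm), above the complex of the two partners.

What does it cost, in electronic energy, to bend each partner into shape? The electronic distortion energy of partner B at B3LYP-D3(BJ)/def2-SVP in the gas phase, 10.8 kcal/mol, is smaller than that of partner A, 25.1 kcal/mol. The 25.1 kcal/mol of electronic energy to distort partner A, the 10.8 kcal/mol of electronic energy to distort partner B and the electronic interaction energy of -23.0 kcal/mol between them add up to the barrier of 12.9 kcal/mol in electronic energy above the separated molecules at B3LYP-D3(BJ)/def2-SVP in the gas phase.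

Which partner gives electrons to the other, judged by the frontier orbitals? The gap from the HOMO of partner A to the LUMO of partner B at B3LYP-D3(BJ)/def2-SVP, 5.4 eV, and the gap from the HOMO of partner B to the LUMO of partner A at B3LYP-D3(BJ)/def2-SVP, 5.5 eV, are about the same.

Where does the step end? The path closes with a -18.7 kcal/mol reaction energy at ωB97M-V/def2-TZVP//B3LYP-D3(BJ)/def2-SVP in the gas phase, in free energy (low modes after Grimme, 1 atm), between the minima at the two ends of the path.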